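What sits on the reacting atoms in `C=C/C=C/[c:8]1o[cH:7][cH:5][cH:3]1.CNC(=O)[CH:6]=[CH2:1]>>C=C/C=C/[C@@:8]12O[C@@H:7]([CH:5]=[CH:3]1)[C@H:6](C(=O)NC)[CH2:1]2`? The drawing has to be read before any energy is asked for. C8 belongs to a five-membered ring with one oxygen, stands next to that oxygen and carries an open chain of four carbons with two double bonds. C7 stands on the other side of the oxygen and carries a hydrogen. On the second molecule, C6 carries the methylcarbamoyl group and C1 is a methylene end. Two bonds form, C8-C1 and C7-C6. C1-C6 drops to a single bond, C3-C5 rises to a double bond, and C8-C3 and C5-C7 drop to single bonds. In the product the ring oxygen bridges C8 and C7.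

As drawn, from left to right, this step is a Diels-Alder reaction.

At the saddle point the reacting atoms form a ring of six atoms, and its shape is exo. That saddle point and the minima on both sides were optimised at B3LYP-D3(BJ)/def2-SVP in the gas phase; every other level here is a single point on those structures.

Two things remain open. How high is the barrier at the geometry's own level, and what is the energy of the whole step there? And how far does each of those figures depend on the level?

Unless something else is named, barriers are counted from the separated molecules and given in electronic energy, in the gas phase, at B3LYP-D3(BJ)/def2-SVP. The calculation gives a barrier of 20.4 kcal/mol at B3LYP-D3(BJ)/def2-SVP in the gas phase, in electronic energy, above the separated molecules. For the whole step it has a reaction energy of -6.1 kcal/mol at B3LYP-D3(BJ)/def2-SVP in the gas phase, in electronic energy, between the separate, relaxed molecules of the two sides.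

What, then, does B3LYP/6-31G(d) give on those structures? The barrier comes out as a barrier of 28.9 kcal/mol at B3LYP/6-31G(d)//B3LYP-D3(BJ)/def2-SVP in the gas phase, in electronic energy, above the separated molecules. Beside it stands a reaction energy of 1.5 kcal/mol at B3LYP/6-31G(d)//B3LYP-D3(BJ)/def2-SVP in the gas phase, in electronic energy, between the separate, relaxed molecules of the two sides. Set against B3LYP-D3(BJ)/def2-SVP, B3LYP/6-31G(d)//B3LYP-D3(BJ)/def2-SVP raises the barrier, counted from the separated molecules, by 8.5 kcal/mol; both barriers are in electronic energy in the gas phase.

And B3LYP-D3(BJ)/6-31G(d), on the same structures? Here the step has a barrier of 19.8 kcal/mol at B3LYP-D3(BJ)/6-31G(d)//B3LYP-D3(BJ)/def2-SVP in the gas phase, in electronic energy, above the separated molecules. The two sides are separated by a reaction energy of -7.9 kcal/mol at B3LYP-D3(BJ)/6-31G(d)//B3LYP-D3(BJ)/def2-SVP in the gas phase, in electronic energy, between the separate, relaxed molecules of the two sides. Set against B3LYP-D3(BJ)/def2-SVP, B3LYP-D3(BJ)/6-31G(d)//B3LYP-D3(BJ)/def2-SVP moves the barrier, counted from the separated molecules, by 0.6 kcal/mol: the two values count as about the same; both barriers are in electronic energy in the gas phase.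

One level remains to be checked, PBE0-D3(BJ)/def2-SVP. Its single points yield a barrier of 15.7 kcal/mol at PBE0-D3(BJ)/def2-SVP//B3LYP-D3(BJ)/def2-SVP in the gas phase, in electronic energy, above the separated molecules. For the whole step they yield a reaction energy of -15.3 kcal/mol at PBE0-D3(BJ)/def2-SVP//B3LYP-D3(BJ)/def2-SVP in the gas phase, in electronic energy, between the separate, relaxed molecules of the two sides. Set against B3LYP-D3(BJ)/def2-SVP, PBE0-D3(BJ)/def2-SVP//B3LYP-D3(BJ)/def2-SVP lowers the barrier, counted from the separated molecules, by 4.7 kcal/mol; both barriers are in electronic energy in the gas phase.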